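In `Clc1ccc(C(c2ccc(Cl)cc2)[S@H+:1][SiH2-:2])cc1>>Clc1ccc(C(c2ccc(Cl)cc2)[S:1][SiH3:2])cc1`, the bond Si2-H1 has to be made and the bond S1-H1 has to be broken. The step drawn here, read from left to right, is a shift of a hydrogen from sulfur to silicon in the Lewis adduct of a silylene with a single thiol molecule, the second half of the insertion into the S-H bond, computed in the gas phase.

What kind of molecule is the reactant? It is a single species, neutral overall, and it carries two formal charges on neighbouring atoms: a positive charge on S1 and a negative charge on Si2.

What sits at S1? Three atoms are attached to it: H1, Si2 and the carbon of the diarylmethyl group. That carbon bears one hydrogen and two para-chlorophenyl rings, drawn alike, each with its chlorine opposite the point of attachment.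

What sits at Si2? Besides S1, it bears two hydrogens, neither of them labelled as a reacting atom. As drawn, Si2 has three bonds and the negative charge.

How far apart are the two ends of the shift? H1 and Si2 are both attached to S1, so the atom giving up H1 and the atom receiving it are direct neighbours.

What is new in the product, `[SiH3:2][S:1]C(c1ccc(Cl)cc1)c1ccc(Cl)cc1`? The new bond is Si2-H1, and Si2 now bears three hydrogens and S1. S1 now bears two neighbours, Si2 and the diarylmethyl carbon. Both reacting atoms are formally neutral.

On geometries from B3LYP-D3(BJ)/def2-SVP throughout: electronic energies in the gas phase, with barriers from the reactant at its lowest located minimum. This step's barrier is 14.3 kcal/mol at B3LYP/def2-SVP and 14.8 kcal/mol at B3LYP-D3(BJ)/def2-SVP: it moves by +0.5 kcal/mol. Among the 141 steps of its class computed alike the median move is +0.7 kcal/mol; between -0.7 kcal/mol and +2.0 kcal/mol lie eight of ten: this step lies inside that span. The allowance is larger than the size of the class's median move, +0.7 kcal/mol, and carries more weight; the barrier at B3LYP-D3(BJ)/def2-SVP of a next step computed alike is estimated by its barrier at B3LYP/def2-SVP with the class's median added, give or take 1.4 kcal/mol: it held in eight of ten or more of these steps. Left as it stands, this step's 14.3 kcal/mol at B3LYP/def2-SVP lies 0.5 kcal/mol from its barrier at B3LYP-D3(BJ)/def2-SVP; the sum with the median, 15.0 kcal/mol, is 0.2 kcal/mol off, within the allowance. This step is one of the 141 steps counted.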